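`COC(=O)[CH:2]=[N+:8]=[N-:7].CC[C:6]#[C:5]C>>CC[C:6]1=[C:5](C)[C@@H:2](C(=O)OC)[N:8]=[N:7]1`

`CC(=O)[CH:2]=[N+:8]=[N-:7].CC[C:6]#[C:5]C>>CC[C:6]1=[C:5](C)[C@H:2](C(C)=O)[N:8]=[N:7]1`

Read from left to right, both reactions drawn here are of one class: each is a 1,3-dipolar cycloaddition of a diazo compound to an alkyne.

The single change between the two structures is one group on C2: its carbonyl carbon bears a methoxy group in the methoxycarbonyl member and a methyl group in the acetyl member. C2 is the carbon of the diazo unit, so this carbonyl group sits directly on an atom where a new bond forms. In both diazo compounds, C2 also carries one hydrogen and is double-bonded to N8, which has the formal positive charge, and N8 is bonded to N7, which has the formal negative charge. The partner is the same alkyne in both members, with a methyl group on C5, an ethyl group on C6 and a triple bond between those two carbons.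

Two bonds form in both members: C2-C5 and N7-C6. C2-N8 drops to a single bond, and C5-C6 drops to a double bond. N8-N7 is drawn double on both sides. Each product is a five-membered ring of C2, C5, C6, N7 and N8. C2 is its one saturated atom, holding one hydrogen and the carbonyl group, and C5 and C6 keep their methyl and ethyl groups.

Which barrier is the lower is said only for gaps over 1.0 kcal/mol; the two barriers have the same kind of zero: the separated molecules; one set of geometries, from B3LYP-D3(BJ)/def2-SVP, serves both levels; all barriers here are electronic energies in the gas phase.

At B3LYP-D3(BJ)/def2-SVP the barrier is 17.0 kcal/mol for the methoxycarbonyl member and 16.1 kcal/mol for the acetyl member; the gap, 0.9 kcal/mol, is too close to call.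

At ωB97M-V/def2-TZVP one finds a barrier of 21.4 kcal/mol for the methoxycarbonyl member and of 20.2 kcal/mol for the acetyl member; the gap is 1.2 kcal/mol, and the lower barrier is the acetyl member's.

The change from B3LYP-D3(BJ)/def2-SVP to ωB97M-V/def2-TZVP moves the methoxycarbonyl member's barrier by +4.4 kcal/mol and the acetyl member's by +4.1 kcal/mol; the gap, the acetyl member's barrier less the methoxycarbonyl member's, goes from -0.9 kcal/mol to -1.2 kcal/mol: a move of 0.3 kcal/mol.

Taking the counted pairs of the class together, 407 pairs of 380 reactions, a single barrier moves by a median of 3.6 kcal/mol, the gap of a pair by a median of 0.4 kcal/mol, signs left aside; eight of ten gaps stay within 1.1 kcal/mol; of the 282 pairs whose gap is called at B3LYP-D3(BJ)/def2-SVP, the order at ωB97M-V/def2-TZVP is the same in 258, the reverse in 5 and too close to call in 19; this pair is one of those counted.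

If a further pair of this class is in question, the gap at B3LYP-D3(BJ)/def2-SVP stands for the gap at ωB97M-V/def2-TZVP, give or take 1.1 kcal/mol in eight cases of ten; a single barrier is another matter: its median move, 3.6 kcal/mol, is at least twice the gap's, 0.4 kcal/mol; what is counted is what the change of level does to a pair's gap, not the error of either level.

Worked on this pair: a move of 0.3 kcal/mol, within the allowance of 1.1 kcal/mol; too close to call at B3LYP-D3(BJ)/def2-SVP, the pair's order is called at ωB97M-V/def2-TZVP: the acetyl member has the lower barrier.

How often such an estimate holds was counted on some computed cases of the class; for further cases it may hold less often.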